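Which bonds does the step `CC(C)O[C:1]([O:9][CH2:6][C:5]#[CH:2])=[CH2:3]>>CC(C)O[C:1](=[O:9])[CH2:3][CH:2]=[C:5]=[CH2:6]` make and break, and how does it stand among the steps of its class?

C3-C2 has to form and O9-C6 has to break. As drawn, from left to right, this step is a propargyl Claisen-type [3,3]-sigmatropic rearrangement to an allene.

The reactant, `[CH:2]#[C:5][CH2:6][O:9][C:1](=[CH2:3])OC(C)C`, is a ketene acetal. C1 carries O9 and the isopropoxy oxygen, and its double bond is to C3, a methylene end with two hydrogens. O9 is bonded to C6, a methylene carbon attached to C5, and C5 is joined by a triple bond to C2, which carries one hydrogen. The atoms C3, C1, O9, C6, C5 and C2 make up a chain of six atoms in the reactant.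

The product, `[CH2:6]=[C:5]=[CH:2][CH2:3][C:1](=[O:9])OC(C)C`, is an isopropyl ester with an allene at the end of its acyl chain. C1 is its carbonyl carbon: C1-O9 rises to a double bond, and C3-C1 drops to a single bond. C3 is a methylene group between C1 and C2, joined to C2 by the new bond. C6-C5 rises to a double bond. C5-C2, a triple bond in the reactant, is a double bond in the product. The allene consists of C2, with its one hydrogen, C5, with none, and C6, with two.

Reaction energies are differences between the reactant and the product, each at its lowest located minimum; the geometries come from B3LYP-D3(BJ)/def2-SVP and stay the same at both levels; the comparison is of electronic energies in the gas phase. At M06-2X/def2-TZVP this step's reaction energy is -38.5 kcal/mol; at ωB97M-V/def2-TZVP it is -41.4 kcal/mol; that is a shift of -2.9 kcal/mol. Over 197 counted steps of this class, shifts run from -3.8 kcal/mol to -2.7 kcal/mol in eight cases of ten, with a median of -3.1 kcal/mol; among those counted, this step lies inside that span. For a further step of this class, take 3.1 kcal/mol off the value at M06-2X/def2-TZVP, and the result estimates that step's reaction energy at ωB97M-V/def2-TZVP, allowing 0.7 kcal/mol (how far that span reaches from its median); the margin is on the shift between the two levels alone, not on how accurate either level is. This step by the rule: -38.5 kcal/mol less 3.1 kcal/mol comes to -41.6 kcal/mol; the value computed at ωB97M-V/def2-TZVP is -41.4 kcal/mol, 0.2 kcal/mol away, inside the margin.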